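Start with the groups on the step as drawn: `C[N-:6][N+:1]#[C:7]C(F)(F)F.FC(F)(F)Oc1ccc([C:3]#[N:4])cc1>>C[n:6]1[n:1][c:7](C(F)(F)F)[n:4][c:3]1-c1ccc(OC(F)(F)F)cc1`. C7 carries a trifluoromethyl group. N6 carries a methyl group and the formal negative charge. N1 stands between them with the formal positive charge, bonded to N6 and triple-bonded to C7. In the other molecule, C3 is the carbon of the cyano group and sits on a benzene ring, with a trifluoromethoxy group on the ring carbon opposite. N4 is the cyano nitrogen, with nothing else on it.

As drawn, from left to right, this step is a 1,3-dipolar cycloaddition of a nitrile imine to a cyano group.

Two bonds form, C7-N4 and N6-C3. The product holds a ring of five atoms as drawn: N6, N1, C7, N4 and C3, with the methyl group still on N6, the trifluoromethyl group on C7 and the aryl ring on C3. At the saddle point the reacting atoms form a ring of five atoms.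

The saddle point and the minima on both sides were optimised at B3LYP-D3(BJ)/def2-SVP; every other level in these notes is a single point on those geometries. What I want to pin down for later: how far does the barrier of this one saddle point differ from level to level? Which way does each shift go? And what does the reaction energy come to at each level? For the energies, here the level is B3LYP-D3(BJ)/def2-SVP in the gas phase, energies are told in electronic energy and a barrier is measured from the separated molecules, save where something else is named.

I note the shifts ahead of the barriers themselves, taking one functional name at a time and one basis set after the other. Going from B3LYP-D3(BJ)/def2-SVP to B3LYP/6-31G(d)//B3LYP-D3(BJ)/def2-SVP, in electronic energy in the gas phase, raises the barrier, counted from the separated molecules, by 5.6 kcal/mol. Keeping that name and changing the basis set, going from B3LYP-D3(BJ)/def2-SVP to B3LYP/def2-SVP//B3LYP-D3(BJ)/def2-SVP, in electronic energy in the gas phase, raises the barrier, counted from the separated molecules, by 5.8 kcal/mol. Now the other functional name in the set: going from B3LYP-D3(BJ)/def2-SVP to ωB97X-D/6-311+G(d,p)//B3LYP-D3(BJ)/def2-SVP, in electronic energy in the gas phase, raises the barrier, counted from the separated molecules, by 4.7 kcal/mol. Last of the shifts, with its second basis set: going from B3LYP-D3(BJ)/def2-SVP to ωB97X-D/def2-TZVP//B3LYP-D3(BJ)/def2-SVP, in electronic energy in the gas phase, raises the barrier, counted from the separated molecules, by 6.7 kcal/mol.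

Now the barriers, in the same order of levels. The starting point is a barrier that comes to 4.2 kcal/mol above the separated molecules, in electronic energy at B3LYP-D3(BJ)/def2-SVP in the gas phase. The first single point gives a barrier that comes to 9.8 kcal/mol above the separated molecules, in electronic energy at B3LYP/6-31G(d)//B3LYP-D3(BJ)/def2-SVP in the gas phase. The next basis set brings a barrier that comes to 10.0 kcal/mol above the separated molecules, in electronic energy at B3LYP/def2-SVP//B3LYP-D3(BJ)/def2-SVP in the gas phase. Under the other functional name the step has a barrier that comes to 8.9 kcal/mol above the separated molecules, in electronic energy at ωB97X-D/6-311+G(d,p)//B3LYP-D3(BJ)/def2-SVP in the gas phase. The list of barriers ends with a barrier that comes to 10.9 kcal/mol above the separated molecules, in electronic energy at ωB97X-D/def2-TZVP//B3LYP-D3(BJ)/def2-SVP in the gas phase.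

Now the reaction energies, in that same order of levels. Where the geometries were optimised, the step shows a reaction energy that comes to -86.8 kcal/mol between the separate, relaxed molecules of the two sides, in electronic energy at B3LYP-D3(BJ)/def2-SVP in the gas phase. The first single point carries a reaction energy that comes to -78.6 kcal/mol between the separate, relaxed molecules of the two sides, in electronic energy at B3LYP/6-31G(d)//B3LYP-D3(BJ)/def2-SVP in the gas phase. The next one has a reaction energy that comes to -80.3 kcal/mol between the separate, relaxed molecules of the two sides, in electronic energy at B3LYP/def2-SVP//B3LYP-D3(BJ)/def2-SVP in the gas phase. Then comes a reaction energy that comes to -89.0 kcal/mol between the separate, relaxed molecules of the two sides, in electronic energy at ωB97X-D/6-311+G(d,p)//B3LYP-D3(BJ)/def2-SVP in the gas phase. The set ends with a reaction energy that comes to -87.2 kcal/mol between the separate, relaxed molecules of the two sides, in electronic energy at ωB97X-D/def2-TZVP//B3LYP-D3(BJ)/def2-SVP in the gas phase.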